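In `C[CH:4]=[CH2:9]` the double bond joins C4, which carries a methyl group and one hydrogen, to C9, an unsubstituted methylene end. In `N=[C:7]=[O:6]` the central carbon C7 is doubly bonded to O6 on one side and to a nitrogen bearing one hydrogen on the other. The product `[H]/N=[C:7]1\[O:6][CH:4](C)[CH2:9]1` is a ring of four atoms, O6, C4, C9 and C7, with the nitrogen left outside the ring and still doubly bonded to C7. Two new bonds are therefore needed. C9-C7 forms between the methylene end and the central carbon, and C4-O6 forms between the methyl-bearing carbon and the oxygen. C4-C9 drops to a single bond, and C7-O6 drops to a single bond as well. The four reacting atoms already make up a ring of four atoms at the transition state. The drawn structures leave several things open. How close have the two pairs of atoms come at the saddle point? Which of the two new bonds has made the greater share of its change? How is charge spread over the four atoms?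

For the geometry, the calculation gives 1.79 Å for C9-C7 and 2.21 Å for C4-O6 at the transition state. On the terms used next, by bond order is meant the Wiberg bond order in the IAO basis, by charge the IAO charge, at B3LYP-D3(BJ)/def2-SVP on the data set's geometries. For the two new bonds the calculation finds that C9-C7 is further along than C4-O6 at the transition state. In shares of the change, C9-C7 stands at 57% of its change in bond order at the transition state, and C4-O6 stands at 19% of its change in bond order. The two bonds that give up double-bond character show a C4-C9 bond order of 1.27 and a C7-O6 bond order of 1.43. On the evenness of the changes in the two forming bonds the calculation gives a synchronicity of 0.50 at the transition state. As for the position of the saddle point between the two sides, the two forming bonds have made 38% of their change in bond order on average at the transition state, and the saddle point is early.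

The question of charge concerns the two atoms still held apart by the weaker contact. There the calculation gives a charge of 0.14 e on C4 at the transition state and a charge of -0.56 e on O6. The pair joined by the other new bond carries a charge of -0.36 e on C9 and a charge of 0.45 e on C7.

How high is the climb, and how do the two sides compare? For the energies, barriers are counted from the separate reactants, each as the data set optimised it on its own; unless something else is named they are given in electronic energy, in the gas phase, at B3LYP-D3/TZVP. The energies are the RGD1 data set's own, at B3LYP-D3/TZVP; the set assigned the saddle point to this reaction with a trained classifier and reports no path followed from it at a DFT level; bond orders and charges are ours, at B3LYP-D3(BJ)/def2-SVP on the data set's geometries. The calculation gives a barrier of 51.3 kcal/mol in electronic energy at B3LYP-D3/TZVP in the gas phase (above the separate reactants, each as the data set optimised it on its own). For the balance between the two reactants and the four-membered ring it gives a reaction energy of 8.5 kcal/mol in electronic energy at B3LYP-D3/TZVP in the gas phase (between the molecules of the two sides, each as the data set optimised it on its own). For the opening of the ring back to the two reactants it gives a reverse barrier of 42.7 kcal/mol in electronic energy at B3LYP-D3/TZVP in the gas phase (above the product as the data set optimised it on its own).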